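Note to self, the step: `Clc1ccccc1[N+:7]#[C-:8].C[c:11]1[n:5][n:4][c:6](C)[n:2][n:9]1>>C[C@:11]12/[C:8](=[N:7]\c3ccccc3Cl)[C@:6](C)([N:4]=[N:5]1)[N:2]=[N:9]2`. Two bonds form, C8-C11 and C8-C6, and nothing breaks outright. C8 is the carbon end of `[C-:8]#[N+:7]c1ccccc1Cl`; it carries the formal negative charge, and N7 carries the positive one and the chlorophenyl ring. C11 and C6 are the two ring carbons of `C[c:11]1[n:5][n:4][c:6](C)[n:2][n:9]1`, each with a methyl group. C11-N9, C11-N5, N2-C6 and C6-N4 each drops to a single bond; N9-N2 and N4-N5 each rises to a double bond. In `C[C@]12N=N[C@](C)(N=N1)C2=Nc1ccccc1Cl` C8 bridges C11 and C6, and C8-N7 is a double bond. As drawn, from left to right, this step is a [4+1] cycloaddition of an isocyanide to a 1,2,4,5-tetrazine.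

The saddle point and the minima on both sides were optimised at B3LYP-D3(BJ)/def2-SVP in the gas phase; every other level here is a single point on those geometries. Open questions: how high is the barrier at the geometry's own level, what is the reaction energy, and how far do both numbers differ at the other levels?

Energies are given in electronic energy at B3LYP-D3(BJ)/def2-SVP in the gas phase, unless something else is named, and a barrier is counted from the separated molecules. The calculation finds a barrier in electronic energy above the separated molecules at B3LYP-D3(BJ)/def2-SVP in the gas phase that comes to 12.5 kcal/mol. Beside it stands a -9.7 kcal/mol reaction energy in electronic energy between the separate, relaxed molecules of the two sides at B3LYP-D3(BJ)/def2-SVP in the gas phase.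

Now the same functional and basis set with the dispersion term switched off. This step then has a barrier in electronic energy above the separated molecules at B3LYP/def2-SVP//B3LYP-D3(BJ)/def2-SVP in the gas phase that comes to 18.9 kcal/mol. For the two sides, the calculation has a -0.2 kcal/mol reaction energy in electronic energy between the separate, relaxed molecules of the two sides at B3LYP/def2-SVP//B3LYP-D3(BJ)/def2-SVP in the gas phase. At B3LYP-D3(BJ)/def2-SVP, in electronic energy, the D3(BJ) dispersion term lowers the barrier, counted from the separated molecules, by 6.4 kcal/mol.

Next, the dispersion term back on and another basis set. Here the step has a barrier in electronic energy above the separated molecules at B3LYP-D3(BJ)/def2-TZVP//B3LYP-D3(BJ)/def2-SVP in the gas phase that comes to 15.9 kcal/mol. The two sides are separated by a -5.3 kcal/mol reaction energy in electronic energy between the separate, relaxed molecules of the two sides at B3LYP-D3(BJ)/def2-TZVP//B3LYP-D3(BJ)/def2-SVP in the gas phase. In electronic energy in the gas phase, the change from B3LYP-D3(BJ)/def2-SVP to B3LYP-D3(BJ)/def2-TZVP//B3LYP-D3(BJ)/def2-SVP raises the barrier, counted from the separated molecules, by 3.4 kcal/mol.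

Then another functional, with two basis sets in turn, on the same structures. The first of the pair yields a barrier in electronic energy above the separated molecules at ωB97X-D/6-311+G(d,p)//B3LYP-D3(BJ)/def2-SVP in the gas phase that comes to 16.5 kcal/mol. With it comes a -12.4 kcal/mol reaction energy in electronic energy between the separate, relaxed molecules of the two sides at ωB97X-D/6-311+G(d,p)//B3LYP-D3(BJ)/def2-SVP in the gas phase. In electronic energy in the gas phase, the change from B3LYP-D3(BJ)/def2-SVP to ωB97X-D/6-311+G(d,p)//B3LYP-D3(BJ)/def2-SVP raises the barrier, counted from the separated molecules, by 4.0 kcal/mol.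

The second of the pair yields a barrier in electronic energy above the separated molecules at ωB97X-D/def2-TZVP//B3LYP-D3(BJ)/def2-SVP in the gas phase that comes to 18.4 kcal/mol. With it comes a -9.6 kcal/mol reaction energy in electronic energy between the separate, relaxed molecules of the two sides at ωB97X-D/def2-TZVP//B3LYP-D3(BJ)/def2-SVP in the gas phase. In electronic energy in the gas phase, the change from B3LYP-D3(BJ)/def2-SVP to ωB97X-D/def2-TZVP//B3LYP-D3(BJ)/def2-SVP raises the barrier, counted from the separated molecules, by 5.9 kcal/mol.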